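Let us begin with the bonds to be made and broken, which you can name by their labels once you have the reaction in front of you: `[CH:8]#[N+:2][CH2-:6].Clc1cccc([C:9]#[CH:7])c1>>Clc1cccc([C:9]2=[CH:7][CH2:6][N:2]=[CH:8]2)c1`. As drawn, from left to right, this step is a 1,3-dipolar cycloaddition of a nitrile ylide to an alkyne.

Which bonds are new on the product side? C8-C9 forms and C6-C7 forms, each joining one end of the ylide to one end of the alkyne. And which are gone? You will find no bond that breaks as drawn: C9-C7, a triple bond in the alkyne, is a double bond in the product, and the carbon-nitrogen triple bond of the ylide is a double bond there too.

What is the ylide? It is a chain of three atoms: C8 carries one hydrogen, N2 carries the positive charge, and C6 is a methylene end with the negative charge. What is the alkyne? Its C7 is the terminal carbon with one hydrogen, and C9 carries a benzene ring with chlorine meta to the alkyne. And the product? You get a neutral molecule with a five-membered ring that holds one nitrogen. Its ring atoms run C9, C7, C6, N2, C8. There, C6 is a methylene carbon, C7 and C8 each bear one hydrogen, and C9 bears the chlorinated benzene ring.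

The energies are electronic, in the gas phase; only the level of the energy changes: the geometries are those of B3LYP-D3(BJ)/def2-SVP; by reaction energy is meant the difference between the separate, relaxed molecules of the two sides. At B3LYP/def2-SVP this step's reaction energy is -86.4 kcal/mol; at B3LYP-D3(BJ)/def2-SVP it is -92.2 kcal/mol; that is a shift of -5.8 kcal/mol. For this class (296 counted steps), the median shift is -7.3 kcal/mol, with eight of ten between -9.4 kcal/mol and -5.8 kcal/mol; this step is among those counted and lies at the upper end of that span. As to a further step of the class, the class's rule gives its reaction energy at B3LYP-D3(BJ)/def2-SVP as the one at B3LYP/def2-SVP less 7.3 kcal/mol, give or take 2.1 kcal/mol (how far the span above reaches from its median); what the margin covers is the shift's spread among the counted steps, not the error of either level. This step by the rule: -86.4 kcal/mol less 7.3 kcal/mol comes to -93.7 kcal/mol; the calculation at B3LYP-D3(BJ)/def2-SVP has -92.2 kcal/mol, a gap of 1.5 kcal/mol, inside the margin.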